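In `[H]/[N:5]=[NH+:3]\[CH2-:9]` a chain of three heavy atoms carries the reacting ends. C9 is a terminal methylene carbon drawn with a negative formal charge, N3 in the middle bears one hydrogen and a positive formal charge, and N5 at the other end bears one hydrogen and is drawn with a double bond to N3. In `N[CH:1]=O` the carbonyl carbon C1 holds an amino group, the doubly bonded oxygen and the hydrogen H1.

The product `N[C:1](=O)[CH2:9][NH:3][NH2:5]` tells which bonds must change. C9-C1 forms. N5-H1 forms. C1-H1 breaks. In the drawing N3-N5 drops to a single bond. The amino group and the carbonyl oxygen stay on C1 throughout. The reacting atoms C1, H1, N5, N3 and C9 make up a ring of five atoms at the transition state.

What is open? How high is the barrier? Where on the path does the transition state lie? Do the bond changes come in one stage or in several? And where do the atoms stand at chosen points between the two ends?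

Two conventions come in here. For the energies, barriers are counted from the complex of the two partners; unless something else is named they are given in electronic energy, in the gas phase, at B3LYP-D3(BJ)/def2-SVP. For the bonds, bond orders are Wiberg bond orders in the IAO basis.

How many stages does the path have? In the calculation, along the path the bonds change in one stage.

Where is the top of the path? According to the computed profile, the transition state lies at 45% of the stretch of the path in which the bonds change. As for its character, judged by how far the bond changes have come, the transition state is central.

How high is that top? The climb comes out as a barrier in electronic energy above the complex of the two partners at B3LYP-D3(BJ)/def2-SVP in the gas phase that comes to 31.2 kcal/mol. A second level on the same geometry yields a barrier in electronic energy above the complex of the two partners at ωB97M-V/def2-TZVP//B3LYP-D3(BJ)/def2-SVP in the gas phase that comes to 32.0 kcal/mol.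

Now along the path. The thing to look at beyond the top is H1, which sits between C1 and N5, and the distance between the two carbon atoms: at 50% of the stretch of the path in which the bonds change the electronic energy at B3LYP-D3(BJ)/def2-SVP in the gas phase is 29.2 kcal/mol above the complex of the two partners, with C9-C1 at 2.20 Å (bond order 0.43), N5-H1 at 1.23 Å (0.59), C1-H1 at 1.50 Å (0.34).

Each of the three bonds has its own midpoint of change. For the carbon-carbon bond, C9-C1 is half changed at 52% of the stretch of the path in which the bonds change. For the two bonds to the hydrogen, N5-H1 is half changed at 46% of that stretch, and C1-H1 is half changed at 46% of that stretch.

What remains to look at near the product end is the place of the former H1 on N5, what is left of its tie to C1, and the length of the bond from C9 to the carbonyl carbon. The optimised path shows that at 96% of the stretch of the path in which the bonds change the electronic energy at B3LYP-D3(BJ)/def2-SVP in the gas phase is 10.5 kcal/mol below the complex of the two partners, with C9-C1 at 1.81 Å (bond order 0.81), N5-H1 at 1.02 Å (0.90), C1-H1 at 2.12 Å (0.03).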